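Let us put the step on the board and simply read it: `Fc1cccc([N:9]=[N+:4]=[N-:1])c1.C[C:5](C)=[CH:8][N+](=O)[O-]>>C[C:5]1(C)[N:1]=[N:4][N:9](c2cccc(F)c2)[C@@H:8]1[N+](=O)[O-]`. On the azide, N9 carries the fluorinated aryl ring, N4 sits in the middle with a formal positive charge, and N1 stands at the end with a formal negative charge and no substituent. On the alkene, C5 carries two methyl groups, while C8 carries one hydrogen and the nitro group. In the product, N9 is bonded to C8 and N1 to C5, so a ring of five atoms closes: C5, N1, N4, N9 and C8. Two bonds form, N9-C8 and N1-C5. C8-C5 drops to a single bond, and so does N9-N4. The formal charges on N1 and N4 are gone from the drawn ring, and the nitro group stays on C8.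

The step drawn here, read from left to right, is a 1,3-dipolar cycloaddition of an azide to an alkene.

So what do we mean when we say "the barrier" of this step? How high is it, and how far does the figure move if we keep the structures and change the level? Let us fix our terms: here the level is ωB97M-V/def2-TZVP//B3LYP-D3(BJ)/def2-SVP in the gas phase, energies are told in electronic energy and a barrier is measured from the separated molecules, save where something else is named. For this saddle point, the calculation finds a 20.5 kcal/mol barrier in electronic energy above the separated molecules at ωB97M-V/def2-TZVP//B3LYP-D3(BJ)/def2-SVP in the gas phase.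

Now we keep the geometries and write the other levels in a row beside it. On the board, one set of structures, the saddle point and the minima on both sides as optimised at B3LYP-D3(BJ)/def2-SVP, gives a barrier in electronic energy above the separated molecules in the gas phase of 14.4 kcal/mol at B3LYP-D3(BJ)/def2-SVP, 22.9 kcal/mol at B3LYP/6-31G(d), 18.8 kcal/mol at M06-2X/6-311+G(d,p), 23.4 kcal/mol at M06-2X/def2-TZVP and 20.5 kcal/mol at ωB97M-V/def2-TZVP.

Next we take the level that produced the geometries as our reference and note the differences from it, entry by entry. For the first entry, set against B3LYP-D3(BJ)/def2-SVP, B3LYP/6-31G(d)//B3LYP-D3(BJ)/def2-SVP raises the barrier, counted from the separated molecules, by 8.5 kcal/mol; both barriers are in electronic energy in the gas phase. Moving along the row, set against B3LYP-D3(BJ)/def2-SVP, M06-2X/6-311+G(d,p)//B3LYP-D3(BJ)/def2-SVP raises the barrier, counted from the separated molecules, by 4.4 kcal/mol; both barriers are in electronic energy in the gas phase. For the entry beside that one, set against B3LYP-D3(BJ)/def2-SVP, M06-2X/def2-TZVP//B3LYP-D3(BJ)/def2-SVP raises the barrier, counted from the separated molecules, by 9.0 kcal/mol; both barriers are in electronic energy in the gas phase.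

Where does the step lead, once the ring has closed? We note a reaction energy that comes to -21.1 kcal/mol in electronic energy between the minima at the two ends of the path at B3LYP-D3(BJ)/def2-SVP in the gas phase. We also note a reaction energy that comes to -28.2 kcal/mol in electronic energy between the minima at the two ends of the path at ωB97M-V/def2-TZVP//B3LYP-D3(BJ)/def2-SVP in the gas phase.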